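What happens when propane hands two hydrogens to this imine, and what do I allow for on the barrier of a next step like it?

Let us start with the drawing and read off which groups sit on the reacting atoms: `[H]/[N:6]=[C:5](/C)C=C.C[CH2:2][CH3:4]>>C[CH:2]=[CH2:4].C=C[CH:5](C)[NH2:6]`. The steps of one class all share one pattern of changing bonds between the same elements; in this step a carbon-hydrogen bond forms, a hydrogen-nitrogen bond forms, two carbon-hydrogen bonds break, a carbon-carbon single bond becomes a double bond and a carbon-nitrogen double bond becomes a single bond; the members are steps that start from two molecules, taken from a public data set and computed anew. Membership goes by the changing bonds and by which of them share an atom, not by what else the molecules bear; the largest member has 9 non-hydrogen atoms.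

C5, the imine carbon, bears a methyl group and a vinyl group, and a double bond joins it to N6, which carries one hydrogen. In propane, C2 is the central carbon, with H2, a second hydrogen and a methyl group on it. Its neighbour C4 is an end carbon, a methyl group that holds H4. The bonds C2-H2 and C4-H4 break, and the new bonds H2-C5 and H4-N6 form. C2-C4 rises to a double bond and C5-N6 drops to a single bond. At the saddle point the six atoms C2, H2, C5, N6, H4 and C4 form a ring. The products are propene and an amine in which C5 now bears the former H2 and N6 bears two hydrogens.

Both barriers are electronic energies in the gas phase, counted from the separated molecules, on geometries from B3LYP-D3(BJ)/def2-SVP. From B3LYP/def2-SVP to B3LYP-D3(BJ)/def2-SVP this step's barrier goes from 49.7 kcal/mol to 43.1 kcal/mol: by -6.6 kcal/mol. For that change the class's median is -5.8 kcal/mol over 54 steps computed alike; eight of ten lie between -6.6 kcal/mol and -4.8 kcal/mol; this step lies at the lower edge of that span. With the median of the class added, the barrier at B3LYP/def2-SVP met the one at B3LYP-D3(BJ)/def2-SVP within 1.0 kcal/mol in eight of ten or more of the counted steps; the same sum and allowance serve for a next step computed alike. For this step the sum of 49.7 kcal/mol and the median is 43.9 kcal/mol; the barrier at B3LYP-D3(BJ)/def2-SVP is 43.1 kcal/mol, 0.8 kcal/mol away, within the allowance; without the median the distance is 6.6 kcal/mol. This step is itself among the 54 steps counted.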